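`CS[C:9](=[S:2])[O:1][CH2:3][CH2:5]c1ccco1`

The bond to be made, H5-S2, and the bonds to be broken, H5-C5 and C3-O1, have their heavy atoms labelled in the reaction `CS[C:9](=[S:2])[O:1][CH2:3][CH2:5]c1ccco1>>CS[C:9]([SH:2])=[O:1].c1coc([CH:5]=[CH2:3])c1`. As drawn, from left to right, this step is a Chugaev elimination. The reactant `CS[C:9](=[S:2])[O:1][CH2:3][CH2:5]c1ccco1` is a dithiocarbonate ester. Its central carbon, C9, carries three groups: a methylsulfanyl group, the doubly bonded sulfur S2 and the singly bonded oxygen O1. O1 is joined in turn to a chain of two carbons. C3 is the methylene carbon on O1. C5, joined to C3, carries H5 as one of its two hydrogens, and it also carries a furan ring. That ring has five atoms, one of them oxygen, and it is attached to C5 through the ring carbon next to the ring oxygen. The methyl group on sulfur and the furan ring have no bond on the list of changes. The hydrogen H5 passes from C5 to S2, and O1 parts from C3 while it stays on C9. At the saddle point the reacting atoms form a ring of six atoms: H5, S2, C9, O1, C3 and C5. Two molecules come out of the step. In the vinylfuran `[CH2:3]=[CH:5]c1ccco1`, C5-C3 rises to a double bond, and C3 is now a methylene end. In the other product, `CS[C:9](=[O:1])[SH:2]`, O1-C9 rises to a double bond, C9-S2 drops to a single bond, and S2 bears the former H5. On geometries from B3LYP-D3(BJ)/def2-SVP throughout: electronic energies in the gas phase, with barriers from the reactant at its lowest located minimum. The barrier of this step: 47.5 kcal/mol at M06-2X/def2-TZVP; 45.9 kcal/mol at ωB97M-V/def2-TZVP; the move, -1.6 kcal/mol. For that change the class's median is -1.6 kcal/mol over 105 steps computed alike; eight of ten lie between -2.0 kcal/mol and -1.1 kcal/mol; this step lies inside that span. For a next step of this class computed alike: add the class's median to the barrier at M06-2X/def2-TZVP and allow for 0.5 kcal/mol: in eight of ten or more of these steps the sum lay that near the barrier at ωB97M-V/def2-TZVP. On this step itself 47.5 kcal/mol with the median added gives 45.9 kcal/mol, 0.0 kcal/mol from the 45.9 kcal/mol at ωB97M-V/def2-TZVP: within that allowance; without the median added the miss is 1.6 kcal/mol; this step is one of the 105 steps counted.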